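Student: Where along the path do the bonds of this fragmentation change, and how high is the climb?

Start with what the drawing shows. The reactant is `C[C@@H:6]([OH:8])[C@H:4](O)[CH:2]=O`. C2 is the aldehyde carbon. It is joined to C4, which carries a hydroxyl group of its own. C4 is joined to C6, which carries a methyl group and the hydroxyl oxygen O8. The products are the enol `C/[CH:6]=[CH:4]\O` and formic acid, `O=[CH:2][OH:8]`. Reading one side against the other gives the bond changes. C2-O8 forms. C4-C2 breaks. C6-O8 breaks. C4-C6 rises to a double bond. The atoms C2, C4, C6 and O8 make up the ring of four atoms at the transition state, and O8 keeps its hydrogen on both sides of the arrow.

From the structures alone, a forecaster reasoned as follows. It reasoned that a ring of four reacting atoms allows poor orbital overlap, so the barrier should be well above that of an ordinary hydrogen transfer. The forecaster thought that the hydroxyl group on C4 and the carbonyl group at C2 would give some of that cost back. The forecaster pictured the carbonyl carbon as ready to accept O8, so the oxygen was expected to begin adding to C2 before the carbon-carbon bond lets go. It reasoned that a bond-forming stage would come first and that a bond-breaking stage would come second. The transition state was expected to sit midway between the two ends.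

Now the calculation, walked from the reactant end. Two conventions come in front of the numbers: what follows is electronic energy at B3LYP-D3(BJ)/def2-SVP in the gas phase wherever nothing else is named, with each barrier counted from the minimum at the reactant end of the path. Also, by bond order is meant the Wiberg bond order in the IAO basis.

The thing to look at on the way up is how O8 stands between its old partner C6 and its new partner C2, and what the carbon-carbon bond shows at that same place: at 26% of the stretch of the path in which the bonds change the electronic energy at B3LYP-D3(BJ)/def2-SVP in the gas phase is 39.0 kcal/mol above the minimum at the reactant end of the path, with C2-O8 at 1.76 Å (bond order 0.41), C4-C2 at 1.60 Å (0.86), C6-O8 at 1.76 Å (0.71).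

How do the two bonds at oxygen relate over the whole path? Along the path C6-O8 and C2-O8 change together. On the sequence of the new bond and the carbon-carbon cleavage, the blind forecast that C2-O8 would change before C4-C2 along the path has the numbers leaning for it: they put C2-O8 ahead, though not by enough on every measure for a firm call.

Next comes the top of the profile. Concerning its place among the bond changes, the forecast that the transition state would be central holds: judged by how far the bond changes have come, the transition state is central. The calculation finds there a barrier in electronic energy above the minimum at the reactant end of the path at B3LYP-D3(BJ)/def2-SVP in the gas phase that comes to 53.6 kcal/mol. A single-point energy on the same geometries yields a barrier in electronic energy above the minimum at the reactant end of the path at ωB97M-V/def2-TZVP//B3LYP-D3(BJ)/def2-SVP in the gas phase that comes to 57.8 kcal/mol. As for the height, the blind forecast of 55.0 kcal/mol for the barrier in electronic energy above the minimum at the reactant end of the path at B3LYP-D3(BJ)/def2-SVP in the gas phase came out 1.4 kcal/mol too high, which counts as a hit.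

Beyond the top, look at what remains between the two fragments, formic acid on one side and the enol on the other: at 76% of the stretch of the path in which the bonds change the electronic energy at B3LYP-D3(BJ)/def2-SVP in the gas phase is 26.0 kcal/mol above the minimum at the reactant end of the path, with C2-O8 at 1.39 Å (bond order 0.97), C4-C2 at 2.26 Å (0.13), C6-O8 at 2.46 Å (0.01).

That leaves the outline of the path as a whole. The blind forecast that the path would run in two stages does not hold: the path has a single stage.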